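`OC1=C[C@@]2(C(C)([C@H](C(=C1)O)C[C@]2(C)CC(C/C(C)=C/Cc1[c:6]c(cc(C)c1O)OC[CH:1]=[CH2:2])=O)C)C`

A: On the aromatic ring, the radical carbon C6 sits between the carbon that carries the allyloxy oxygen and the carbon that carries the side chain. The allyl group holds the alkene C2-C1, with C2 as the terminal methylene: `OC1=C[C@@]2(C(C)([C@H](C(=C1)O)C[C@]2(C)CC(C/C(C)=C/Cc1[c:6]c(cc(C)c1O)OC[CH:1]=[CH2:2])=O)C)C>>CC1([C@H]2C[C@@](C)([C@@]1(C=C(O)C=C2O)C)CC(=O)C/C(=C/Cc1[c:6]2[CH2:2][CH:1]COc2cc(c1O)C)C)C`.

B: Which bonds change?

A: C2-C6 forms, and C2-C1 becomes a single bond. The radical sits on C1 in the product. Read left to right, the step is a six-membered ring closure by an aryl radical onto an allyl group.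

B: What would one expect from the structures?

A: The forecaster reasoned that an aryl sigma radical is reactive and unstabilized. It thought that exchanging an alkene pi bond for a carbon-carbon sigma bond should release a lot of energy. The forecaster expected an early transition state with a long forming bond and little change in the alkene.

B: And the tether?

A: The short tether would have to bend for the radical orbital to reach C2, and that should add to the barrier. Freezing the rotors of the tether should also cost free energy. The constrained geometry should make the forming bond slightly shorter than in an unstrained intermolecular case.

B: What does the transition state look like?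

A: The alkene shows C2-C1 at 1.32 Å at the path's reactant end. The computation gives C2-C6 of length 2.33 Å at the saddle point and a C2-C1 distance of 1.35 Å in the transition structure. The guess of 2.29 Å for C2-C6 is 0.04 Å shorter than the calculated value.

B: How high is the climb?

A: Barriers start from the minimum at the start of the path, in gas-phase free energy (1 atm, 298 K, low modes treated after Grimme). Both energies and geometries stem from OrbMol v2, which is a neural network potential. The step has a barrier of 7.1 kcal/mol. The blind forecast of 8.0 kcal/mol for the barrier lies 0.9 kcal/mol over the calculated value. The path was traced from a single starting conformer.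

B: And the product?

A: The new bond and the former alkene show C2-C6 measuring 1.51 Å at the product end and a C2-C1 distance of 1.48 Å at the product end. The balance of the step is a reaction energy of -35.2 kcal/mol between the path's two minima. The potential mimics ωB97M-V in def2-TZVPD.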